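Only the drawn structures and the list of changing bonds lay before the forecaster; no energy, length or charge from the calculation was in sight. The reaction as drawn is `[N:8]([C@H]1C[C@@H](c2ccc(Cl)cc2)C1)(Cc1cc(Cl)c(cc1)Br)C1CCNCC1.[CH3:4][Br:6]>>Clc1ccc([C@H]2C[C@@H]([N@@+:8](Cc3ccc(Br)c(Cl)c3)(C3CCNCC3)[CH3:4])C2)cc1.[Br-:6]`. What happens here is an SN2 attack on an alkyl halide by a tertiary amine. In the substrate N8 is bonded to three carbons: one of the cyclobutane ring, one of the piperidine ring and the benzylic methylene. C4 is the methyl carbon of the bromomethane and carries Br6. In the product N8 bears four carbons and a formal positive charge, and Br6 is a bromide anion. N8-C4 forms and C4-Br6 breaks.

The forecaster reasoned that two neutral molecules become an ion pair here, and that the charge separation is paid for only by attraction within the pair and by polarisation of the substrate. The forecaster expected the rings flanking N8 to hinder the approach of the methyl carbon. The forecaster thought that the large polarisable framework of the amine should offset part of this cost. Contact between the bromomethane and the substrate should offset a further part. The forecaster concluded that cost and stabilisation should nearly cancel in the barrier. For the lengths, the forecaster reasoned that C4-Br6 has to stretch considerably for the pair to gain enough attraction. The forecaster pictured N8-C4 as fairly advanced but clearly longer than a finished bond. The flanking groups were expected to keep it from shortening further.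

The source of coordinates and energies is OrbMol v2, a neural network potential. Numbers mean gas-phase electronic energy, counted from the isolated molecules, save where noted. The first question is how high the saddle point stands. For this step the calculation finds a barrier that comes to 26.3 kcal/mol; the blind forecast of 17.0 kcal/mol for the barrier lies 9.3 kcal/mol under the calculated value. The path began from one initial conformer.

Next comes the structure of the saddle point. GFN2-xTB provided charges and Wiberg bond orders. The two changing bonds meet at C4 with an angle N8-C4-Br6 of 175° at the saddle. The substrate has given up charge at the saddle point, and the bromomethane has taken up charge at the saddle point. Around C4 the computed structure shows N8-C4 with a bond order of 0.38 at the saddle beside C4-Br6 with a bond order of 0.56.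

Now the lengths, with the new bond taken up in the next two sentences. The finished bond is N8-C4 at 1.50 Å at the product end. Against it stands N8-C4 at 1.96 Å at the saddle point; the guess of 2.05 Å for N8-C4 is 0.09 Å longer than the calculated value. The bond to bromine appears as C4-Br6 at 1.94 Å at the reactant end of the path and as C4-Br6 at 2.47 Å in the transition structure. The forecast of 2.50 Å for C4-Br6 is 0.03 Å longer than the calculated value. The potential was built to copy ωB97M-V in def2-TZVPD.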